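`[CH:5]#[N+:4][CH2-:6].C/[CH:7]=[CH:8]/C>>C[C@@H:7]1[CH:5]=[N:4][CH2:6][C@H:8]1C`

`[CH:5]#[N+:4][CH2-:6].C/[CH:8]=[CH:7]/Sc1ccccc1>>C[C@H:8]1[CH2:6][N:4]=[CH:5][C@@H:7]1Sc1ccccc1`

Each of the two reactions drawn here, read from left to right, is a 1,3-dipolar cycloaddition of a nitrile ylide to an alkene.

In both the methyl member and the phenylthio member the same nitrile ylide reacts, a chain of the three atoms C5, N4 and C6. C5 carries one hydrogen and is triply bonded to the positively charged N4, and C6 is a methylene end with the formal negative charge. The partner in each member is an alkene whose double bond joins C7 and C8, and C8 bears a methyl group in both. Two new bonds form, C5-C7 and C6-C8, and no bond is drawn as breaking. C7-C8 drops to a single bond, and the triple bond at C5 becomes a double bond to N4. The one group that is changed sits directly on C7, an atom that gains a bond: the methyl member has a methyl group there, and the phenylthio member has a phenyl ring attached through sulfur, with the sulfur bonded to C7. Each product is a neutral five-membered ring of C5, N4, C6, C8 and C7, a cyclic imine with its carbon-nitrogen double bond between C5 and N4 and a methylene at C6.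

For either member a barrier is the height above the separated molecules; two barriers that lie 1.0 kcal/mol or less apart count as too close to call; no structure is optimised anew for the other kind of energy: geometries and harmonic frequencies are those of B3LYP-D3(BJ)/def2-SVP; the numbers compared are barriers at B3LYP-D3(BJ)/def2-SVP in the gas phase; a free energy here means 298.15 K and an ideal gas at 1 atm for every molecule; two freely moving molecules have become one body at the saddle point, which trades translation and rotation for vibration, and the free energy counts this trade where the electronic energy does not.

In electronic energy one finds a barrier of 7.9 kcal/mol for the methyl member and of 5.0 kcal/mol for the phenylthio member; the gap is 2.9 kcal/mol, and the lower barrier is the phenylthio member's.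

In free energy the calculation gives 20.5 kcal/mol for the methyl member and 18.2 kcal/mol for the phenylthio member; the phenylthio member's is the lower by 2.3 kcal/mol.

The methyl member's barrier moves by +12.6 kcal/mol from electronic energy to free energy, the phenylthio member's by +13.2 kcal/mol: the gap (the phenylthio member's barrier less the methyl member's) goes from -2.9 kcal/mol to -2.3 kcal/mol and so moves by 0.6 kcal/mol.

Across 84 counted pairs of 96 reactions in this class, the median size of a barrier's move is 13.1 kcal/mol, that of a gap's move 0.3 kcal/mol; 0.7 kcal/mol or less is the move of eight gaps in ten; of the 57 pairs whose gap is called in electronic energy, the order in free energy is the same in 55, the reverse in none and too close to call in 2; the class's count takes in this pair too.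

For a further pair of this class, the estimate of the gap in free energy is the gap in electronic energy, to within 0.7 kcal/mol in eight cases of ten; the barriers themselves move at least twice as far: 13.1 kcal/mol in the median against 0.3 kcal/mol; the 0.7 kcal/mol comes from the spread of the gaps' moves and says nothing of the error of the harmonic treatment.

With 0.6 kcal/mol, the move of this pair's gap lies within the allowance of 0.7 kcal/mol; and the order stands: the lower barrier is the phenylthio member's in electronic energy and in free energy.

How often such an estimate holds was counted on some computed cases of the class; for further cases it may hold less often.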